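`[N-:7]=[N+:5]=[O:9].CC(C)(C)O/[CH:8]=[CH:6]\C>>CC(C)(C)O[C@@H:8]1[O:9][N:5]=[N:7][C@@H:6]1C`

`[N-:7]=[N+:5]=[O:9].C/[CH:6]=[CH:8]\CC#N>>C[C@@H:6]1[N:7]=[N:5][O:9][C@@H:8]1CC#N`

The two reactions drawn here belong to one class: read from left to right, each is a 1,3-dipolar cycloaddition of nitrous oxide to an alkene.

In both reactions one partner is the same molecule, nitrous oxide, a linear chain of three atoms, N7, N5 and O9, with the formal positive charge on the central N5 and the formal negative charge on N7. In both, the other partner is a cis alkene whose double bond joins C6 and C8, and C6 carries a methyl group. Two bonds form in each reaction: O9-C8 and N7-C6. C8-C6 drops to a single bond, O9-N5 drops to a single bond, and no atom leaves. The one group that is changed sits on C8, an atom that gains a bond. The tert-butoxy member has a tert-butoxy group there, joined to C8 through its oxygen. The cyanomethyl member has a cyanomethyl group there, joined to C8 through its methylene carbon, with the cyano group on that methylene. Each product is a five-membered ring of C6, N7, N5, O9 and C8, with a double bond between N5 and N7, the methyl group on C6 and the changed group on C8.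

A gap is called only where it is larger than 1.0 kcal/mol; for either member a barrier is the height above the separated molecules; the barriers are given in electronic energy, all of them at B3LYP-D3(BJ)/def2-SVP; the energies in both media rest on the geometries optimised in the gas phase.

The tert-butoxy member comes to a barrier of 19.2 kcal/mol in the gas phase, the cyanomethyl member to one of 23.3 kcal/mol; between the two lies a gap of 4.1 kcal/mol, the tert-butoxy member being the lower.

In a conductor-like polarizable continuum model of toluene one finds a barrier of 19.1 kcal/mol for the tert-butoxy member and of 23.7 kcal/mol for the cyanomethyl member; the tert-butoxy member's is the lower by 4.6 kcal/mol.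

Between the gas phase and the conductor-like model of toluene the two barriers move by -0.1 kcal/mol (the tert-butoxy member) and +0.4 kcal/mol (the cyanomethyl member); the cyanomethyl member's barrier less the tert-butoxy member's makes a gap of +4.1 kcal/mol before the change and of +4.6 kcal/mol after, a move of 0.5 kcal/mol.

Among 214 counted pairs that 201 reactions of the class form, the sizes of the moves have these medians: 0.2 kcal/mol for a barrier, 0.2 kcal/mol for a gap; for eight of ten gaps the move is 0.5 kcal/mol or less; 120 of the pairs have a gap that is called in the gas phase: in the conductor-like model of toluene the order is kept in 114 of these, turned round in none and too close to call in 6; this pair is among those counted.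

Turning to a further pair of the class, the gap in the gas phase stands for the gap in the conductor-like model of toluene, give or take 0.5 kcal/mol in eight cases of ten; the barriers themselves move no further in this class: 0.2 kcal/mol in the median against 0.2 kcal/mol; how true the continuum model is lies outside these numbers.

This pair's gap moves by 0.5 kcal/mol, within the allowance of 0.5 kcal/mol; and the order stands: the lower barrier is the tert-butoxy member's in the gas phase and in the conductor-like model of toluene.

How often such an estimate holds was counted on some computed cases of the class; for further cases it may hold less often.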